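`C12[C@H](C(=C(NC=2CCC(C)(C)C1=O)C)C(OCC(C)C)=O)c1cc(cc([c:7]1[O-:8])[N+]([O-])=O)Br.[CH3:6][Br:9]`

Two bonds matter in this step: O8-C6 forms and C6-Br9 breaks in `C12[C@H](C(=C(NC=2CCC(C)(C)C1=O)C)C(OCC(C)C)=O)c1cc(cc([c:7]1[O-:8])[N+]([O-])=O)Br.[CH3:6][Br:9]>>c1c(cc([c:7](c1[N+](=O)[O-])[O:8][CH3:6])[C@@H]1C2C(C(C)(CCC=2NC(C)=C1C(=O)OCC(C)C)C)=O)Br.[Br-:9]`. In kind, the step is an SN2 attack on an alkyl halide by an aryloxide.

Reading the drawing: the two partners are the substrate and the bromomethane. In the substrate, O8 carries the formal negative charge and is bonded to the ring carbon C7. One ring neighbour of C7 bears the nitro group. The other bears the bicyclic part of the molecule, with its ester group and its ketone. Para to C7 stands a ring bromine, which is untouched in the drawn product and is a different atom from Br9. In the bromomethane, C6 carries three hydrogens and Br9. In the product, O8 has lost its formal charge and is an ether oxygen between C7 and C6, while Br9 has become bromide.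

Open questions: how long are the two reacting bonds at the saddle point, what are their bond orders, and which partner gives electrons? How high does the barrier lie?

Lengths for scale: the optimised structures have C6-Br9 at 1.96 Å at the reactant end of the path and O8-C6 at 1.44 Å at the path's end. The saddle point itself shows O8-C6 measuring 2.01 Å and C6-Br9 at 2.37 Å at the saddle.

A note on terms: GFN2-xTB supplied charges and Wiberg bond orders. The saddle point structure has O8-C6 with a bond order of 0.29 in the transition structure and C6-Br9 with a bond order of 0.59. C7-O8 is drawn single on both sides, so what does the calculation make of it? It has C7-O8 with a bond order of 1.36.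

Now the direction of electron flow between the partners. The substrate has given up charge at the saddle point, and the bromomethane has taken up charge at the transition state.

That leaves the height of the step. The neural network potential OrbMol v2 yielded structures and energies. For the energy, counting starts at the complex of both partners, with gas-phase electronic energy, where nothing else is named. The calculation puts this step at a 17.1 kcal/mol barrier. The path started from a single starting conformer. The potential mimics ωB97M-V with def2-TZVPD.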